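The question is which bonds change in the step `C[CH2:1][C:5](=O)/[C:9](N)=[CH:7]/N>>C[CH2:1][C@:9]1(N)[C:5](=O)[C@H:7]1N` and what barrier the calculation gives for it. The reactant carries an ethyl group on the carbonyl carbon C5, attached through its methylene carbon C1. Next to C5 stands C9, which bears an amino group and no hydrogen and is joined by a double bond to C7. C7 bears a second amino group and one hydrogen. The reactant is thus an open-chain ketone with an alkene on one side of its carbonyl group, and that alkene has an amino group at each end. What is called its class here: steps of two public data sets, computed anew, whose bonds form, break and change in order between the same elements and in the same pattern as this one's.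

Four carbons react: C1, C5, C7 and C9. The reactant holds no ring and no formal charge. Four bonds change in this one step. C1-C5 breaks, and the ethyl group is lost from the carbonyl carbon. C1-C9 forms. C5-C7 forms. C9-C7 drops to a single bond. C5 stays bonded to C9, the carbon-oxygen double bond at C5 is drawn on both sides, and no hydrogen changes its atom. At the saddle point C1, C5, C7 and C9 make up a ring of four atoms. The product `C[CH2:1][C@:9]1(N)[C:5](=O)[C@H:7]1N` is a cyclopropanone whose ring of three carbons holds C5, C7 and C9: C9 now bears the ethyl group beside its amino group, C7 its amino group and hydrogen, and C5 the carbonyl oxygen.

Barriers from the minimum at the reactant end of the path, in electronic energy, in the gas phase, on geometries optimised at B3LYP-D3(BJ)/def2-SVP. This step's barrier is 89.7 kcal/mol at M06-2X/def2-TZVP and 90.5 kcal/mol at ωB97M-V/def2-TZVP: it moves by +0.8 kcal/mol. That move has a median of +0.8 kcal/mol in its class (256 steps computed alike) and runs from -0.4 kcal/mol to +2.1 kcal/mol in eight of ten: this step lies inside that span. The barrier at M06-2X/def2-TZVP with the class's median added came within 1.3 kcal/mol of the barrier at ωB97M-V/def2-TZVP in eight of ten or more of these steps: allow for as much on a next step of the class. For this step too the sum came within the allowance: 90.5 kcal/mol, 0.0 kcal/mol from its barrier at ωB97M-V/def2-TZVP; with nothing added the two barriers lie 0.8 kcal/mol apart; this step is itself among the 256 steps counted.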